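You have to make two bonds in `O=S(=O)(c1ccccc1)[CH:2]=[N+:3]=[N-:8].FC(F)(F)[C:6]#[CH:4]>>O=S(=O)(c1ccccc1)[C@H:2]1[N:3]=[N:8][CH:4]=[C:6]1C(F)(F)F`, C2-C6 and N8-C4, and you break none outright. The step drawn here, read from left to right, is a 1,3-dipolar cycloaddition of a diazo compound to an alkyne. What is the diazo compound here? Its carbon, C2, carries one hydrogen and a phenylsulfonyl group bound through sulfur, and a double bond joins it to N3; N3 bears a formal plus charge and is joined in turn to the terminal nitrogen N8, which bears a formal minus charge. And the alkyne? Its triple bond runs between C4, which carries a hydrogen, and C6, which carries a trifluoromethyl group. Which end meets which? C2-C6 ties the carbon with the phenylsulfonyl group to the carbon with the trifluoromethyl group, and N8-C4 ties the terminal nitrogen to the alkyne carbon with the hydrogen. In the same step C2-N3 drops to a single bond, and C6-C4 drops from a triple to a double bond. What do you get? A ring of five atoms, in the order C2, N3, N8, C4, C6, with no formal charge on either nitrogen. C2 is the one ring atom with four single bonds, to hydrogen, sulfur, N3 and C6, and it is a stereocentre as drawn. The two groups stand on neighbouring ring atoms, C2 and C6. Each barrier stands above the separated molecules; the geometries are those optimised in the gas phase, and a solvent model enters by single-point energies on them; one level serves throughout, B3LYP-D3(BJ)/def2-SVP, and the energies are electronic. From the gas phase to a conductor-like polarizable continuum model of toluene this step's barrier goes from 9.2 kcal/mol to 10.3 kcal/mol; that makes a shift of +1.1 kcal/mol. Across the 739 steps counted in this class, the shift of the barrier has +1.0 kcal/mol as its median and +0.1 kcal/mol to +1.7 kcal/mol as the span of eight in ten; this step belongs to those counted and lies within that span. Should a further step of the class come up, add 1.0 kcal/mol to its barrier in the gas phase to estimate the one in the conductor-like model of toluene; the margin that goes with the estimate is 0.9 kcal/mol, the farthest that the span runs from its median; the margin speaks of the shift alone and leaves open whether the continuum model is right; more than half of the median shift is margin here (0.9 kcal/mol of 1.0 kcal/mol): the direction carries to a further step, the size much less so. Worked through for this step, 9.2 kcal/mol plus 1.0 kcal/mol equals 10.2 kcal/mol, beside 10.3 kcal/mol computed in the conductor-like model of toluene, so that 0.1 kcal/mol lies between the two, inside the margin; the barrier in the gas phase, left as it is, lies 1.1 kcal/mol from the value computed in the conductor-like model of toluene.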